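`[CH:1]#[N+:8][O-:2].COC[CH:7]=[CH2:5]`

One position changes in this series: the group on C1, the carbon at one end of the C1-N8 triple bond. Five groups are tried there: hydrogen in `C#[N+][O-]`, 4-nitrophenyl in `O=[N+]([O-])c1ccc(C#[N+][O-])cc1`, 4-fluorophenyl in `[O-][N+]#Cc1ccc(F)cc1`, bromo in `[O-][N+]#CBr` and methyl in `CC#[N+][O-]`. Each of these meets the same partner, `[CH2:5]=[CH:7]COC`. Its double bond joins C5, a methylene end, to C7, the carbon that carries the methoxymethyl chain.

What do all five members have in common? Take the hydrogen member as drawn: `[CH:1]#[N+:8][O-:2].COC[CH:7]=[CH2:5]>>COC[C@H:7]1[O:2][N:8]=[CH:1][CH2:5]1`. Two bonds form, C1-C5 and O2-C7. The C5-C7 double bond drops to a single bond. C1-N8, a triple bond in the reactant as drawn, stands as a double bond in the product. At the transition state the reacting atoms form a ring of five atoms. In each product, C1, N8, O2, C7 and C5 make up the new ring.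

Where does the difference between the members sit? The varied group is bonded straight to C1, one of the two atoms of the new C1-C5 bond. O2, N8 and the whole partner are drawn alike in all five members.

How do the groups sort as drawn? Three members hold a carbon on C1: the methyl member has a saturated one, and the 4-nitrophenyl and 4-fluorophenyl members have a carbon of a benzene ring. The hydrogen and bromo members each hold a single atom on C1. The two ring-bearing members differ in one place, the ring carbon opposite the one bonded to C1, which bears a nitro group in one and fluorine in the other.

How high is the climb for each group? Energies are given in electronic energy at ωB97M-V/def2-TZVP//B3LYP-D3(BJ)/def2-SVP in the gas phase, unless something else is named, and a barrier is counted from the separated molecules. The highest barriers in electronic energy above the separated molecules at ωB97M-V/def2-TZVP//B3LYP-D3(BJ)/def2-SVP in the gas phase in the series are about the same: 14.2 kcal/mol for the methyl member and 14.0 kcal/mol for the hydrogen member. Next, the barrier in electronic energy above the separated molecules at ωB97M-V/def2-TZVP//B3LYP-D3(BJ)/def2-SVP in the gas phase for the 4-fluorophenyl member, 12.9 kcal/mol, is higher than that for the 4-nitrophenyl member, 10.9 kcal/mol. That leaves a 9.9 kcal/mol barrier in electronic energy above the separated molecules at ωB97M-V/def2-TZVP//B3LYP-D3(BJ)/def2-SVP in the gas phase for the bromo member. The five span a range of 4.3 kcal/mol between the lowest and the highest value of the barrier in electronic energy above the separated molecules at ωB97M-V/def2-TZVP//B3LYP-D3(BJ)/def2-SVP in the gas phase in the series.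

Does the reaction energy go along with the barrier here? In rising order of the reaction energy in electronic energy between the separate, relaxed molecules of the two sides at ωB97M-V/def2-TZVP//B3LYP-D3(BJ)/def2-SVP in the gas phase: the bromo member, -60.7 kcal/mol; the 4-nitrophenyl member, -54.3 kcal/mol; the 4-fluorophenyl member, -51.6 kcal/mol, and the hydrogen member, -51.3 kcal/mol, and the methyl member, -51.2 kcal/mol, about the same. Among the five members, in every pair that differs in both, the lower barrier in electronic energy above the separated molecules at ωB97M-V/def2-TZVP//B3LYP-D3(BJ)/def2-SVP in the gas phase goes with the lower reaction energy between the separate, relaxed molecules of the two sides; in two further pairs the barrier differs though the reaction energy does not.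

Now the new bond at C1. How long is C1-C5 at the transition state in each member? In rising order of the length of C1-C5 at the transition state: the methyl member, 2.16 Å; the hydrogen member, 2.20 Å, and the 4-fluorophenyl member, 2.23 Å, and the 4-nitrophenyl member, 2.23 Å, about the same; the bromo member, 2.28 Å. Among the five members, in every pair that differs in both, the lower barrier in electronic energy above the separated molecules at ωB97M-V/def2-TZVP//B3LYP-D3(BJ)/def2-SVP in the gas phase goes with the longer C1-C5 distance at the transition state; in three further pairs the barrier differs though that distance does not.

The other new bond, O2-C7, joins two atoms that carry none of the varied groups. What distances does it have at the transition state? The optimised structures have O2-C7 measuring 2.39 Å at the transition state of the hydrogen member, O2-C7 measuring 2.41 Å at the transition state of the 4-nitrophenyl member and O2-C7 measuring 2.35 Å at the transition state of the 4-fluorophenyl member. The remaining two have O2-C7 measuring 2.43 Å at the transition state of the bromo member and O2-C7 measuring 2.39 Å at the transition state of the methyl member. Among the five members, in four of the six pairs that differ in both, the lower barrier in electronic energy above the separated molecules at ωB97M-V/def2-TZVP//B3LYP-D3(BJ)/def2-SVP in the gas phase goes with the longer O2-C7 distance at the transition state, in the other two with the shorter: the two do not go one way together; in two further pairs the barrier differs though that distance does not.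

How far have the two new bonds come at the saddle point? By bond order is meant the Wiberg bond order in the IAO basis, at B3LYP-D3(BJ)/def2-SVP. The transition state is early in all five members. C1-C5 has made 30% of its change in bond order at the transition state of the hydrogen member, and O2-C7 has made 21% of its change in bond order. With a bromine atom on C1, C1-C5 has made 25% of its change in bond order at the transition state of the bromo member, and O2-C7 has made 19% of its change in bond order.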